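`C1CC1[N+:5](=[CH2:7])[O-:1].C/[CH:3]=[N:9]/C>>C[C@@H:3]1[O:1][N:5](C2CC2)[CH2:7][N:9]1C`

`CC[N+:5](=[CH2:7])[O-:1].C/[CH:3]=[N:9]/C>>CC[N:5]1[CH2:7][N:9](C)[C@H:3](C)[O:1]1`

The pair shown is made of two reactions of a single class: from left to right as drawn, a 1,3-dipolar cycloaddition of a nitrone to an imine each time.

The cyclopropyl member and the ethyl member have the same imine on the left-hand side: N9-C3 is a carbon-nitrogen double bond, with a methyl group on C3 and a methyl group on N9. Beside it stands a nitrone in which the methylene end C7 is doubly bonded to N5, which bears a formal positive charge, and O1, singly bonded to N5, bears a formal negative charge. The right-hand side of each reaction is one neutral molecule, a five-membered ring running through O1, C3, N9, C7 and N5. Two bonds are present there that the left-hand side lacks: C7-N9 forms and O1-C3 forms. C7-N5 drops to a single bond, and N9-C3 drops to a single bond. The formal charges on N5 and O1 are gone. The one group that is changed is the substituent on N5: a cyclopropyl group in the cyclopropyl member, an ethyl group in the ethyl member. On the left-hand side this group sits directly on N5, the atom that holds both C7 and O1. On the right-hand side it sits on that atom as a ring nitrogen, whose ring neighbours C7 and O1 each carry one of the new bonds.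

What is compared throughout is the electronic reaction energy in the gas phase; one definition serves both members: right-hand side less left-hand side, taken between the separate, relaxed molecules of the two sides; lower means further towards the negative; at 1.0 kcal/mol or less apart, two reaction energies are too close to call; the four numbers rest on the structures optimised at B3LYP-D3(BJ)/def2-SVP.

At M06-2X/def2-TZVP the reaction energy of the cyclopropyl member is -24.2 kcal/mol and that of the ethyl member -25.5 kcal/mol; the ethyl member's reaction energy is the lower of the two, by 1.3 kcal/mol.

For the reaction energy at ωB97M-V/def2-TZVP the calculation returns -24.7 kcal/mol for the cyclopropyl member and -25.8 kcal/mol for the ethyl member; the difference comes to 1.1 kcal/mol, and the lower value belongs to the ethyl member.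

The difference, the ethyl member's reaction energy less the cyclopropyl member's, is what a formal exchange would cost or give: the ethyl member's reaction forwards together with the cyclopropyl member's backwards.

Between M06-2X/def2-TZVP and ωB97M-V/def2-TZVP the shifts in reaction energy are -0.5 kcal/mol for the cyclopropyl member, -0.3 kcal/mol for the ethyl member; the difference was -1.3 kcal/mol and becomes -1.1 kcal/mol: a change of 0.2 kcal/mol.

The count for this class covers 30 pairs built from 44 reactions: one reaction energy shifts by 0.4 kcal/mol and a pair's difference by 0.4 kcal/mol (median sizes); in eight pairs out of ten the difference changes by 0.6 kcal/mol at most; a lower member is named at M06-2X/def2-TZVP in 23 pairs; at ωB97M-V/def2-TZVP that member stays lower in 23, gives way in none, and the call is too close in none; this pair was itself counted.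

For one more pair from the class, carry the difference at M06-2X/def2-TZVP over unchanged; eight times out of ten the difference at ωB97M-V/def2-TZVP lies within 0.6 kcal/mol of that; of the 23 ranked pairs the ranking survives in 23; for a single reaction energy the median shift, 0.4 kcal/mol, is not above the 0.4 kcal/mol by which a difference changes; whether either level is right in itself, these counts do not say.

In this pair the difference changes by 0.2 kcal/mol, within the rule's 0.6 kcal/mol; at M06-2X/def2-TZVP as at ωB97M-V/def2-TZVP, the lower reaction energy belongs to the ethyl member.

How often such an estimate holds was counted on some computed cases of the class; for further cases it may hold less often.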